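Let us start with what is drawn. The reactant `O=[C:8]1[CH:7]=[CH:6][C:3]1(O)O` is a ring of four carbons. C8 carries the carbonyl oxygen, C7 and C6 are the two ends of the ring double bond, each with one hydrogen, and C3 carries two hydroxy groups. C3 is joined to C8 on one side and to C6 on the other.

The product `O=[C:8]=[CH:7][CH:6]=[C:3](O)O` is an open chain. The one bond that breaks is C3-C8. Around it the double bonds move along: C3-C6 rises to a double bond, C6-C7 drops to a single bond, and C8-C7 rises to a double bond, so C8 ends up doubly bonded to oxygen and to carbon alike. At the saddle point the reacting atoms are the ring of four atoms itself.

What would one expect from that alone? The forecaster reasoned that the lone pairs of the two hydroxy groups on C3 would feed into the breaking bond as it lengthens. It reasoned that the carbonyl at C8 already prefigures part of the new pi bond, so that the reorganisation there should be comparatively easy. Both effects were expected to trim the barrier below that of an unsubstituted ring of this kind. The forecaster thought that the breaking bond would be moderately stretched at the saddle point, with the pi shift partway through. The forecaster pictured cleavage, twisting at C3 and formation of the cumulated end as one motion, with no intermediate expected beyond the saddle.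

Now we walk the path, and we need our conventions on the board. For the energies, the level is B3LYP-D3(BJ)/def2-SVP in the gas phase and the energies are given in electronic energy, unless something else is named; a barrier is counted from the minimum at the reactant end of the path. For the bonds, by bond order is meant the Wiberg bond order in the IAO basis.

The bond to watch is the breaking one, on the way up the climb: at 48% of the stretch of the path in which the bonds change the electronic energy at B3LYP-D3(BJ)/def2-SVP in the gas phase is 22.2 kcal/mol above the minimum at the reactant end of the path, with C3-C8 at 1.93 Å (bond order 0.62).

Where does the top sit? In the calculation, the transition state lies at 66% of the stretch of the path in which the bonds change. On its position, the blind forecast that the transition state would be central holds: judged by how far the bond changes have come, the transition state is central.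

How high is that top? The path's own level yields a 28.1 kcal/mol barrier in electronic energy above the minimum at the reactant end of the path at B3LYP-D3(BJ)/def2-SVP in the gas phase. Single points on the same geometries give a 33.1 kcal/mol barrier in electronic energy above the minimum at the reactant end of the path at ωB97M-V/def2-TZVP//B3LYP-D3(BJ)/def2-SVP in the gas phase. Set against the first of these, the blind forecast of 24.0 kcal/mol for the barrier in electronic energy above the minimum at the reactant end of the path at B3LYP-D3(BJ)/def2-SVP in the gas phase lies 4.1 kcal/mol under the calculated value.

Beyond the saddle we keep our eyes on the gap between the two carbons that used to share a bond. Close to the product end, at 99% of the stretch of the path in which the bonds change the electronic energy at B3LYP-D3(BJ)/def2-SVP in the gas phase is 14.1 kcal/mol above the minimum at the reactant end of the path, with C3-C8 at 2.42 Å (bond order 0.10).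

What remains is the shape of the whole walk. The blind forecast that the path would run in one stage holds: the path runs in one stage.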